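Take the step `C[C:10]1=[CH:1][CH2:3][CH2:4][CH:6]=[C:11]1C=O.[CH:8]#[CH:5]>>C[c:10]1[cH:1][cH:3][cH:4][cH:6][c:11]1C=O.[CH2:8]=[CH2:5]`: the bonds to make are H3-C8 and H4-C5, the bonds to break are H3-C3 and C4-H4. Where do those atoms sit? C3 and C4 are neighbours in a six-membered ring, with a methyl group on C10 and an aldehyde group on C11, and each gives up one hydrogen. C8 and C5 are the two carbons of the triple bond, and each takes one. The step drawn here, read from left to right, is a transfer of two hydrogens from a cyclohexadiene to an alkyne, drawn as one step. So you have one saddle point to think about, and a question to ask of it: how high is it? And when you quote "the barrier", which number do you mean?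

Let us fix the count before any energy: unless something else is named, an energy here is an electronic energy at ωB97M-V/def2-TZVP on geometries from B3LYP-D3(BJ)/def2-SVP in the gas phase and a barrier is counted from the separated molecules. On that footing the calculation finds a barrier of 35.1 kcal/mol at ωB97M-V/def2-TZVP//B3LYP-D3(BJ)/def2-SVP in the gas phase, in electronic energy, above the separated molecules.

Now go from one kind of energy to the next. With zero-point energy you get a barrier of 32.4 kcal/mol at ωB97M-V/def2-TZVP//B3LYP-D3(BJ)/def2-SVP in the gas phase, in electronic energy with zero-point energy, above the separated molecules. The enthalpy of activation is the enthalpy of the saddle point minus the enthalpy of the starting point. Enthalpy itself gives you a barrier of 31.5 kcal/mol at ωB97M-V/def2-TZVP//B3LYP-D3(BJ)/def2-SVP in the gas phase, in enthalpy, above the separated molecules. What about free energy? Here you get a barrier of 42.2 kcal/mol at ωB97M-V/def2-TZVP//B3LYP-D3(BJ)/def2-SVP in the gas phase, in free energy (harmonic, 1 atm), above the separated molecules. And the low modes? Treat them separately and you arrive at a barrier of 42.5 kcal/mol at ωB97M-V/def2-TZVP//B3LYP-D3(BJ)/def2-SVP in the gas phase, in free energy (low modes after Grimme, 1 atm), above the separated molecules. And the standard state? Move it and the saddle point shows a barrier of 40.6 kcal/mol at ωB97M-V/def2-TZVP//B3LYP-D3(BJ)/def2-SVP in the gas phase, in free energy (low modes after Grimme, 1 M), above the separated molecules.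

From where do you count, though? The two molecules can meet in a complex ahead of the saddle point, and that complex is a second zero. That zero gives a barrier of 36.0 kcal/mol at ωB97M-V/def2-TZVP//B3LYP-D3(BJ)/def2-SVP in the gas phase, in electronic energy, above the complex of the two partners. In free energy it gives a barrier of 34.8 kcal/mol at ωB97M-V/def2-TZVP//B3LYP-D3(BJ)/def2-SVP in the gas phase, in free energy (low modes after Grimme, 1 M), above the complex of the two partners. How far apart do the two zeros lie? Counted from the complex of the two partners the barrier in electronic energy at B3LYP-D3(BJ)/def2-SVP in the gas phase is 1.8 kcal/mol higher than counted from the separated molecules. The depth of the complex is no sharp number here: in a double-zeta basis close partners borrow each other's basis functions, and that lowers both the complex and the transition state by a few kcal/mol against the separated molecules.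

Where does the step lead? The path ends with a reaction energy of -55.8 kcal/mol at B3LYP-D3(BJ)/def2-SVP in the gas phase, in electronic energy, between the minima at the two ends of the path. The step shows a reaction energy of -50.6 kcal/mol at ωB97M-V/def2-TZVP//B3LYP-D3(BJ)/def2-SVP in the gas phase, in electronic energy, between the minima at the two ends of the path.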